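How high is the barrier of this step, and what happens to that number from one level of theory to another?

Two bonds have to be made in `Br[C:4]([CH:2]=[CH2:9])=[CH2:5].c1coc(C[CH:1]=[O:3])n1>>Br[C:4]1=[CH:2][CH2:9][C@H:1](Cc2ncco2)[O:3][CH2:5]1`: C9-C1 and C5-O3. C1-O3 drops to a single bond, and C9-C2 and C4-C5 each drop to a single bond as well, while C2-C4 rises to a double bond. The bromine stays on C4, and the five-membered ring on the side chain is untouched. The product holds a new six-membered ring of C1, O3, C5, C4, C2 and C9.

The step drawn here, read from left to right, is a hetero-Diels-Alder reaction of a diene with a heterodienophile.

At the saddle point the reacting atoms form a ring of six atoms, and its shape is endo. That saddle point and the minima on both sides were optimised at B3LYP-D3(BJ)/def2-SVP, and every other level here is a single point on those geometries. Three questions are open. What does moving from the geometry's own level to each of the others do to the barrier? How high is the barrier at each level? What are the reaction energies?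

One convention comes in here: unless something else is named, an energy here is an electronic energy at B3LYP-D3(BJ)/def2-SVP in the gas phase and a barrier is counted from the separated molecules.

Begin with a change of basis set alone: set against B3LYP-D3(BJ)/def2-SVP, B3LYP-D3(BJ)/def2-TZVP//B3LYP-D3(BJ)/def2-SVP raises the barrier, counted from the separated molecules, by 4.3 kcal/mol; both barriers are in electronic energy in the gas phase. Then take the remaining level with the same root in its name: set against B3LYP-D3(BJ)/def2-SVP, B3LYP/6-31G(d)//B3LYP-D3(BJ)/def2-SVP raises the barrier, counted from the separated molecules, by 9.3 kcal/mol; both barriers are in electronic energy in the gas phase. Now a level that keeps the basis set of the geometry's own level: set against B3LYP-D3(BJ)/def2-SVP, ωB97X-D/def2-SVP//B3LYP-D3(BJ)/def2-SVP raises the barrier, counted from the separated molecules, by 3.5 kcal/mol; both barriers are in electronic energy in the gas phase. Last comes a level with a new name and a new basis set: set against B3LYP-D3(BJ)/def2-SVP, M06-2X/def2-TZVP//B3LYP-D3(BJ)/def2-SVP raises the barrier, counted from the separated molecules, by 7.0 kcal/mol; both barriers are in electronic energy in the gas phase.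

Now the heights themselves, starting from the reference. The saddle point has a barrier that comes to 18.1 kcal/mol in electronic energy above the separated molecules at B3LYP-D3(BJ)/def2-SVP in the gas phase. Next comes a barrier that comes to 22.4 kcal/mol in electronic energy above the separated molecules at B3LYP-D3(BJ)/def2-TZVP//B3LYP-D3(BJ)/def2-SVP in the gas phase. Then there is a barrier that comes to 27.4 kcal/mol in electronic energy above the separated molecules at B3LYP/6-31G(d)//B3LYP-D3(BJ)/def2-SVP in the gas phase. The fourth value is a barrier that comes to 21.6 kcal/mol in electronic energy above the separated molecules at ωB97X-D/def2-SVP//B3LYP-D3(BJ)/def2-SVP in the gas phase. The fifth value is a barrier that comes to 25.1 kcal/mol in electronic energy above the separated molecules at M06-2X/def2-TZVP//B3LYP-D3(BJ)/def2-SVP in the gas phase.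

The reaction energies come in the same order of levels. The step has a reaction energy of -30.2 kcal/mol in electronic energy between the separate, relaxed molecules of the two sides at B3LYP-D3(BJ)/def2-SVP in the gas phase. Next comes a reaction energy of -22.3 kcal/mol in electronic energy between the separate, relaxed molecules of the two sides at B3LYP-D3(BJ)/def2-TZVP//B3LYP-D3(BJ)/def2-SVP in the gas phase. Then there is a reaction energy of -20.4 kcal/mol in electronic energy between the separate, relaxed molecules of the two sides at B3LYP/6-31G(d)//B3LYP-D3(BJ)/def2-SVP in the gas phase. The fourth value is a reaction energy of -35.5 kcal/mol in electronic energy between the separate, relaxed molecules of the two sides at ωB97X-D/def2-SVP//B3LYP-D3(BJ)/def2-SVP in the gas phase. The fifth value is a reaction energy of -30.0 kcal/mol in electronic energy between the separate, relaxed molecules of the two sides at M06-2X/def2-TZVP//B3LYP-D3(BJ)/def2-SVP in the gas phase.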